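`[CH:3]#[N+:6][O-:8].COC[CH:2]=[CH2:1]>>COC[C@H:2]1[O:8][N:6]=[CH:3][CH2:1]1`

`O=[N+]([O-])c1ccc([C:3]#[N+:6][O-:8])cc1.COC[CH:2]=[CH2:1]>>COC[C@H:2]1[O:8][N:6]=[C:3](c2ccc([N+](=O)[O-])cc2)[CH2:1]1`

The two reactions drawn here belong to one class: read from left to right, each is a 1,3-dipolar cycloaddition of a nitrile oxide to an alkene.

What stays the same in both: the alkene partner, `[CH2:1]=[CH:2]COC`, with a terminal double bond C1-C2 and a methoxymethyl group on C2, so C1 is the bare methylene end. The nitrile oxide unit is also shared: C3 triple-bonded to N6, N6 bonded to O8, a formal plus on N6 and a formal minus on O8.

Bonds, for both members: two form, C3-C1 and O8-C2, and none breaks as drawn. C1-C2 drops to a single bond, and C3-N6 drops to a double bond. The carbon end of the nitrile oxide ends up on the methylene end of the alkene, and its oxygen on the carbon bearing the methoxymethyl group.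

The one change is the group on C3. In the hydrogen member, C3 carries a hydrogen atom. In the 4-nitrophenyl member, C3 carries a benzene ring through one ring carbon, with a nitro group on the ring carbon opposite. Either way the group sits directly on C3, an atom that gains a bond.

Each product is a five-membered ring of C2, O8, N6, C3 and C1, with no formal charge on N6 or O8. C1 is now a ring methylene between C2 and C3. C2 keeps the methoxymethyl group and is a stereocentre, drawn with the same configuration in both products. C3 keeps its group from the nitrile oxide.

The zero of both barriers is the separated molecules; all barriers here come from one level, B3LYP-D3(BJ)/def2-SVP, in the gas phase; two barriers that lie 1.0 kcal/mol or less apart count as too close to call; each structure is optimised at B3LYP-D3(BJ)/def2-SVP, and the harmonic frequencies are computed on it at the same level; a zero-point-corrected energy holds the electronic energy and the zero-point energy of the harmonic vibrations.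

In electronic energy the barrier is 9.6 kcal/mol for the hydrogen member and 6.0 kcal/mol for the 4-nitrophenyl member: the 4-nitrophenyl member has the lower barrier, by 3.6 kcal/mol.

For the hydrogen member the barrier in the zero-point-corrected energy is 11.3 kcal/mol, for the 4-nitrophenyl member it is 6.9 kcal/mol, a gap of 4.4 kcal/mol with the 4-nitrophenyl member as the lower.

Going from electronic energy to the zero-point-corrected energy, the barrier of the hydrogen member moves by +1.7 kcal/mol, that of the 4-nitrophenyl member by +0.9 kcal/mol; the 4-nitrophenyl member's barrier less the hydrogen member's makes a gap of -3.6 kcal/mol before the change and of -4.4 kcal/mol after, a move of 0.8 kcal/mol.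

With 781 pairs of 884 reactions of this class counted, a barrier's move has a median size of 0.8 kcal/mol, a gap's move one of 0.2 kcal/mol, and eight of ten gaps move by no more than 0.4 kcal/mol; of the 445 pairs whose gap is called in electronic energy, the order in the zero-point-corrected energy is the same in 422, the reverse in none and too close to call in 23; this pair is one of those counted.

Should a further pair of this class come up, the estimate of the gap in the zero-point-corrected energy is the gap in electronic energy, to within 0.4 kcal/mol in eight cases of ten; against a gap's 0.2 kcal/mol, a barrier's own median move is 0.8 kcal/mol: twice as much or more; the 0.4 kcal/mol comes from the spread of the gaps' moves and says nothing of the error of the harmonic treatment.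

Here the gap moves by 0.8 kcal/mol, which is beyond the allowance of 0.4 kcal/mol; the pair's order holds: the 4-nitrophenyl member has the lower barrier in electronic energy and in the zero-point-corrected energy.

How often such an estimate holds was counted on some computed cases of the class; for further cases it may hold less often.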